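Which bonds have to be made and broken in this step, `N#Cc1ccc([C:4]2=[CH:9][CH2:8][O:7][S@:1](=O)[CH2:6]2)cc1>>N#Cc1ccc([C:4]([CH:9]=[CH2:8])=[CH2:6])cc1.O=[S:1]=[O:7]`? The step drawn here, read from left to right, is a retro-hetero-Diels-Alder loss of sulfur dioxide from a sultine to a diene. Two bonds break, C6-S1 and C8-O7, and you can find both on the ring of the reactant. What is made, then? No two atoms that stand apart in the reactant end up joined, so look at the bonds that stay between the same atoms. Three of them rise to double bonds: C6-C4, C9-C8 and O7-S1. One drops to a single bond: C4-C9.

Now put those bonds on the molecule. Walk round the ring of the reactant and you meet six atoms: S1, O7, C8, C9, C4 and C6. What does each reacting atom carry? S1 is the stereocentre as drawn, and beyond its ring neighbours O7 and C6 it bears a second oxygen, outside the ring, by a double bond. C8 is a methylene group between O7 and C9. C6 is a methylene group between S1 and C4. C9 bears one hydrogen and shares the ring's one carbon-carbon double bond with C4. C4 bears the aromatic substituent, a benzene ring with a cyano group para to the point of attachment.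

And what comes out? You get an open chain of four carbons, the diene, with methylene ends at C6 and C8 and the cyanophenyl group on C4. Beside it stands sulfur dioxide, whose S1 now bears O7 and the second oxygen and no carbon at all.

The geometries come from B3LYP-D3(BJ)/def2-SVP; the barriers, electronic energies in the gas phase, count from the reactant at its lowest located minimum. This step's barrier is 24.0 kcal/mol at M06-2X/def2-TZVP and 23.3 kcal/mol at ωB97M-V/def2-TZVP: it moves by -0.7 kcal/mol. For that change the class's median is -0.4 kcal/mol over 105 steps computed alike; eight of ten lie between -1.0 kcal/mol and +0.3 kcal/mol; this step lies inside that span. Between M06-2X/def2-TZVP and ωB97M-V/def2-TZVP the class's median move is small, -0.4 kcal/mol: on a next step of this class computed alike it is the allowance that counts: 0.7 kcal/mol around the barrier at M06-2X/def2-TZVP with the median added, as in eight of ten or more of these steps. On this step itself 24.0 kcal/mol with the median added gives 23.6 kcal/mol, 0.3 kcal/mol from the 23.3 kcal/mol at ωB97M-V/def2-TZVP: within that allowance; without the median added the miss is 0.7 kcal/mol; this step is one of the 105 steps counted.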